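Which groups sit on or next to the reacting atoms of `F[C:7]([CH:4]=[CH2:8])=[CH2:2].O=C/[CH:1]=[CH:3]/c1ccco1>>O=C[C@@H:1]1[CH2:8][CH:4]=[C:7](F)[CH2:2][C@H:3]1c1ccco1`?

As drawn, from left to right, this step is a Diels-Alder reaction.

On the left stands `[CH2:8]=[CH:4][C:7](=[CH2:2])F`, a chain of four carbons with double bonds C7-C2 and C8-C4, joined through the single bond C4-C7. Fluorine sits on C7, right next to C2. C2 and C8 are methylene ends and carry no substituent.

What is the second molecule? It is `O=C/[CH:1]=[CH:3]/c1ccco1`, an unsaturated aldehyde. Its formyl group sits on C1 and a furan ring sits on C3, bonded through the ring carbon next to the ring oxygen. These two groups are drawn trans across the C1-C3 double bond.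

What stands on the right? The product `O=C[C@@H:1]1[CH2:8][CH:4]=[C:7](F)[CH2:2][C@H:3]1c1ccco1` is a fluorinated cyclohexene bearing formyl and furyl groups. Its six-membered carbon ring runs C1, C8, C4, C7, C2, C3, and C1 and C3 are drawn as stereocentres.

Which bonds are new? C8-C1 forms, joining one methylene end to the carbon with the formyl group. C2-C3 forms, joining the other methylene end to the carbon with the furan ring.

Which double bonds are gone? C8-C4, C7-C2 and C1-C3 each drop to a single bond, and C4-C7 rises to a double bond.

The geometries come from B3LYP-D3(BJ)/def2-SVP and stay the same at both levels; the comparison is of electronic energies in the gas phase; a reaction energy is the difference between the separate, relaxed molecules of the two sides. The reaction energy of this step is -37.5 kcal/mol at M06-2X/def2-TZVP, -40.5 kcal/mol at ωB97M-V/def2-TZVP; that is a shift of -3.0 kcal/mol. Among the 4,069 steps counted for this class, the shift has its median at -2.7 kcal/mol; -4.1 kcal/mol to -1.8 kcal/mol holds eight of ten; among those counted, this step lies inside that span. For a further step in this class, the estimate of the reaction energy at ωB97M-V/def2-TZVP is the value at M06-2X/def2-TZVP less 2.7 kcal/mol, usually to within 1.4 kcal/mol, as far as that span reaches from the median; such a margin covers the move from one level to the other and says nothing of the error left at the second. This step by the rule: -37.5 kcal/mol less 2.7 kcal/mol comes to -40.2 kcal/mol; at ωB97M-V/def2-TZVP the calculation gives -40.5 kcal/mol; the difference, 0.3 kcal/mol, is inside the margin.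

How often such an estimate holds was counted on some computed cases of the class; for further cases it may hold less often.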